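`C[S:2]Cc1ccoc1.CC(=O)[CH2:7][Br:4]`

S2 of the sulfide carries a methyl group and a methylene group that leads to a furan ring. C7 of the bromide is a methylene carbon that bears Br4 and stands next to a ketone carbonyl group. The step as drawn is `C[S:2]Cc1ccoc1.CC(=O)[CH2:7][Br:4]>>CC(=O)[CH2:7][S@+:2](C)Cc1ccoc1.[Br-:4]`. The bond S2-C7 forms and C7-Br4 breaks, so S2 ends up with three carbon groups and a formal positive charge, while Br4 leaves as bromide. The step drawn here, read from left to right, is a bimolecular alkylation of a sulfide by an alkyl halide to a sulfonium salt.

The forecaster pictured a lone pair of S2 entering the antibonding orbital of C7-Br4. The neighbouring carbonyl group should lower that orbital and spread the developing charge, so the bromide was expected to be a distinctly better electrophile than a plain alkyl bromide. Bromide should be a good leaving group for soft sulfur. The furan ring one methylene away from S2 was expected to temper the attack only mildly. The forecaster concluded that the barrier would sit somewhat below that of a simple alkyl bromide. The forecaster reasoned that turning two neutral molecules into ions should be mildly downhill in electronic energy, since solvation of the ions should outweigh the exchange of bonds. Sulfonium salts were thought to be weakly bound products, so the release of energy should stay modest.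

What follows is electronic energy at ωB97M-V/def2-TZVP on geometries from B3LYP-D3(BJ)/ma-def2-SVP (with p functions on hydrogen) in a conductor-like polarizable continuum model of acetonitrile wherever nothing else is named, with each barrier counted from the separated molecules; the geometries were optimised in that medium too. The calculation arrives at a barrier of 14.1 kcal/mol in electronic energy above the separated molecules at ωB97M-V/def2-TZVP//B3LYP-D3(BJ)/ma-def2-SVP (with p functions on hydrogen) in a conductor-like polarizable continuum model of acetonitrile. On the height of this saddle point, the blind forecast of 16.0 kcal/mol for the barrier in electronic energy above the separated molecules at ωB97M-V/def2-TZVP//B3LYP-D3(BJ)/ma-def2-SVP (with p functions on hydrogen) in a conductor-like polarizable continuum model of acetonitrile lies 1.9 kcal/mol over the calculated value and counts as a hit.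

The bare electronic energy is only the start of the account. Zero-point energy brings a barrier of 14.5 kcal/mol in electronic energy with zero-point energy above the separated molecules at ωB97M-V/def2-TZVP//B3LYP-D3(BJ)/ma-def2-SVP (with p functions on hydrogen) in a conductor-like polarizable continuum model of acetonitrile. The next kind of energy gives a barrier of 14.8 kcal/mol in enthalpy above the separated molecules at ωB97M-V/def2-TZVP//B3LYP-D3(BJ)/ma-def2-SVP (with p functions on hydrogen) in a conductor-like polarizable continuum model of acetonitrile. The quantity that governs the rate of a step is the difference between the saddle point and the starting molecules once heat and entropy are both counted. The harmonic treatment yields a barrier of 26.1 kcal/mol in free energy (harmonic, 1 atm) above the separated molecules at ωB97M-V/def2-TZVP//B3LYP-D3(BJ)/ma-def2-SVP (with p functions on hydrogen) in a conductor-like polarizable continuum model of acetonitrile. The treatment of the low modes leads to a barrier of 27.5 kcal/mol in free energy (low modes after Grimme, 1 atm) above the separated molecules at ωB97M-V/def2-TZVP//B3LYP-D3(BJ)/ma-def2-SVP (with p functions on hydrogen) in a conductor-like polarizable continuum model of acetonitrile. A change of standard state then gives a barrier of 24.2 kcal/mol in free energy (harmonic, 1 M) above the separated molecules at ωB97M-V/def2-TZVP//B3LYP-D3(BJ)/ma-def2-SVP (with p functions on hydrogen) in a conductor-like polarizable continuum model of acetonitrile. With both changes in place, the calculation has a barrier of 25.6 kcal/mol in free energy (low modes after Grimme, 1 M) above the separated molecules at ωB97M-V/def2-TZVP//B3LYP-D3(BJ)/ma-def2-SVP (with p functions on hydrogen) in a conductor-like polarizable continuum model of acetonitrile.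

The level of theory is the next thing to vary, on unchanged geometries. The barrier in electronic energy above the separated molecules in a conductor-like polarizable continuum model of acetonitrile, always with the saddle point and the minima on both sides as optimised at B3LYP-D3(BJ)/ma-def2-SVP (with p functions on hydrogen), comes to 6.1 kcal/mol at B3LYP-D3(BJ)/ma-def2-SVP (with p functions on hydrogen), 6.6 kcal/mol at B3LYP-D3(BJ)/def2-TZVP, 9.5 kcal/mol at PBE0-D3(BJ)/def2-TZVP and 14.1 kcal/mol at ωB97M-V/def2-TZVP.

The medium comes last. Going from the gas phase to a conductor-like polarizable continuum model of acetonitrile at B3LYP-D3(BJ)/ma-def2-SVP (with p functions on hydrogen), both on the geometries optimised in a conductor-like polarizable continuum model of acetonitrile, in electronic energy, lowers the barrier, counted from the separated molecules, by 6.6 kcal/mol. For a second medium, going from the gas phase to a conductor-like polarizable continuum model of dichloromethane at B3LYP-D3(BJ)/ma-def2-SVP (with p functions on hydrogen), both on the geometries optimised in a conductor-like polarizable continuum model of acetonitrile, in electronic energy, lowers the barrier, counted from the separated molecules, by 5.7 kcal/mol. For a third, going from the gas phase to a conductor-like polarizable continuum model of water at B3LYP-D3(BJ)/ma-def2-SVP (with p functions on hydrogen), both on the geometries optimised in a conductor-like polarizable continuum model of acetonitrile, in electronic energy, lowers the barrier, counted from the separated molecules, by 6.7 kcal/mol.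

The path ends with a reaction energy in electronic energy between the minima at the two ends of the path at ωB97M-V/def2-TZVP//B3LYP-D3(BJ)/ma-def2-SVP (with p functions on hydrogen) in a conductor-like polarizable continuum model of acetonitrile that comes to -5.9 kcal/mol. The same path also has a reaction energy in electronic energy between the minima at the two ends of the path at B3LYP-D3(BJ)/ma-def2-SVP (with p functions on hydrogen) in a conductor-like polarizable continuum model of acetonitrile that comes to -5.9 kcal/mol. The separated species come with a reaction energy in electronic energy between the separate, relaxed molecules of the two sides at ωB97M-V/def2-TZVP//B3LYP-D3(BJ)/ma-def2-SVP (with p functions on hydrogen) in a conductor-like polarizable continuum model of acetonitrile that comes to -7.3 kcal/mol. The blind forecast of -8.0 kcal/mol for the reaction energy in electronic energy between the separate, relaxed molecules of the two sides at ωB97M-V/def2-TZVP//B3LYP-D3(BJ)/ma-def2-SVP (with p functions on hydrogen) in a conductor-like polarizable continuum model of acetonitrile lies 0.7 kcal/mol under the calculated value and counts as a hit.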